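If one ether can reach its aldehyde through a boat or through a chair, how far apart are the two barriers?

The starting material is `CC/[CH:4]=[CH:1]/[O:7][CH2:6]/[CH:9]=[CH:3]\C`. O7 carries two carbon arms. One is C1, double-bonded to C4, and C4 bears the ethyl group. The other is C6, a methylene joined to C9, and C9 is double-bonded to C3, which bears the methyl group. Count along the chain from C4 through C1, O7, C6 and C9 to C3: six atoms, and the new bond joins the two ends of that chain. The whole change is `CC/[CH:4]=[CH:1]/[O:7][CH2:6]/[CH:9]=[CH:3]\C>>CC[C@H:4]([C@@H:3](C)[CH:9]=[CH2:6])[CH:1]=[O:7]`.

C4-C3 forms and O7-C6 breaks. C1-O7 rises to a double bond, and so does C6-C9. C4-C1 drops to a single bond, and C9-C3 does the same. Both paths change exactly these bonds. What separates them is the name of the ring: at each transition state the reacting atoms form a ring of six atoms, a boat on one path and a chair on the other. The boat path ends at `[CH2:6]=[CH:9][C@H:3](C)[C@H:4]([CH:1]=[O:7])CC`, the chair path at `[CH2:6]=[CH:9][C@H:3](C)[C@@H:4]([CH:1]=[O:7])CC`. In either product C4 carries the ethyl group and the aldehyde group, and C3 carries the methyl group and the vinyl group. The two products differ in their configuration at C4.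

Three things are open. How long are the forming and the breaking bond at each transition state? Which of the two has come further? What barrier does each path have?

For the reading of the bonds, note that the charges are IAO charges and the bond orders are of Wiberg's kind, in the IAO basis, at B3LYP-D3(BJ)/def2-SVP.

Take the boat path. The calculation finds C4-C3 at 2.49 Å and O7-C6 at 2.02 Å at the boat transition state. At the boat transition state, O7-C6 is further along than C4-C3.

Now the chair path. The optimised structure has C4-C3 at 2.40 Å and O7-C6 at 1.96 Å at the chair transition state. At the chair transition state, O7-C6 is further along than C4-C3.

Where do these saddle points stand on the way from reactant to product? The transition state is central in both paths. And how do the four atoms at the ends of the forming and breaking bonds compare in charge? The two paths are about the same in the charge on C4, the charge on O7, the charge on C6 and the charge on C3, all at the transition state.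

The heights come next. Energies are given in electronic energy at ωB97M-V/def2-TZVP//B3LYP-D3(BJ)/def2-SVP in the gas phase, unless something else is named, and a barrier is counted from the reactant at its lowest located minimum. What does each path come to? In the calculation, going from the boat path to the chair path lowers the barrier in electronic energy above the reactant at its lowest located minimum at ωB97M-V/def2-TZVP//B3LYP-D3(BJ)/def2-SVP in the gas phase by 5.5 kcal/mol, from 37.5 kcal/mol to 32.0 kcal/mol. The chair path is favoured over the boat path, of the paths computed. On the same two structures, the barrier in electronic energy above the reactant at its lowest located minimum at B3LYP-D3(BJ)/def2-SVP in the gas phase on the boat path, 31.1 kcal/mol, is higher than that on the chair path, 26.5 kcal/mol. For the two aldehydes, the reaction energy in electronic energy between the separate, relaxed molecules of the two sides at ωB97M-V/def2-TZVP//B3LYP-D3(BJ)/def2-SVP in the gas phase on the boat path, -16.2 kcal/mol, and that on the chair path, -16.4 kcal/mol, are about the same.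

Back to the transition states, one bond at a time. For the bond being made, C4-C3 at the boat transition state, 2.49 Å, is longer than that bond at the chair transition state, 2.40 Å. For the bond being broken, O7-C6 at the chair transition state, 1.96 Å, is shorter than that bond at the boat transition state, 2.02 Å.

And the C4-C3 distance at the transition state: does it go along with the barrier?

In this pair the lower barrier in electronic energy above the reactant at its lowest located minimum at ωB97M-V/def2-TZVP//B3LYP-D3(BJ)/def2-SVP in the gas phase goes with the shorter C4-C3 distance at the transition state.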